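A ketone and an aldehyde are bonded directly to each other here, and the ketone also carries an ethyl group: `O=C[C:4](=O)[CH2:3][CH3:5]>>[CH2:5]=[CH2:3].O=C[CH:4]=O`. The steps classed with this one are steps that start from one molecule, taken from two public data sets and computed anew; they share one pattern of bonds with it: a carbon-hydrogen bond forms, a carbon-carbon bond breaks, a carbon-hydrogen bond breaks and a carbon-carbon single bond becomes a double bond. In the steps of one class the same bonds change and the same ones share an atom; the members have at most 10 non-hydrogen atoms.

The starting molecule is a keto aldehyde. C4 is the ketone carbon: it bears the ketone oxygen, the aldehyde group and C3. C3 is the methylene carbon of the ethyl group, with two hydrogens, and it links C4 to C5. C5 is the methyl end of that group, and H5 is one of its three hydrogens. C3 and C5 carry hydrogen and no other group. The aldehyde hydrogen stands on the carbon next to C4, outside the reacting atoms. C4 and C5 are not bonded to each other as drawn, because C3 lies between them. No atom carries a formal charge in the drawing.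

In the same step, C5-H5 breaks, C3-C4 breaks, C4-H5 forms and C3-C5 rises to a double bond. At the saddle point, C3, C4, C5 and H5 make up a ring of four atoms. Two molecules come out. One is ethene, with its new double bond between C3 and C5. The other is glyoxal, where C4 now bears the former H5 and has become a second aldehyde carbon.

Both barriers count from the minimum at the reactant end of the path, at B3LYP-D3(BJ)/def2-SVP, with geometries and harmonic frequencies of that level, as an ideal gas at 298.15 K and 1 atm; in this class one molecule passes through the saddle point. To the electronic barrier are added the changes in zero-point energy and thermal enthalpy and the entropy term, which is minus the temperature times the change in entropy. This step has an electronic barrier of 77.2 kcal/mol; in free energy it stands at 74.1 kcal/mol: a correction of -3.1 kcal/mol. Among 270 steps of this class the correction runs from -6.1 kcal/mol to -2.0 kcal/mol in four cases of five, with -3.1 kcal/mol as its median; the step told here lies inside that range. With only the electronic barrier of a further step in hand: take off 3.1 kcal/mol, keep 3.0 kcal/mol as margin; at least four of five counted steps lay inside. On this step the rule predicts 74.1 kcal/mol, the calculation finds 74.1 kcal/mol, 0.0 kcal/mol away, inside the margin.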